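What does "the barrier" of the step `CCO[c:6]1nc[cH:5][n:4][n:7]1.CC(C)(F)[C:8]#[CH:2]>>CCO[c:6]1nc[cH:5][c:8](C(C)(C)F)[cH:2]1.[N:4]#[N:7]` mean, and which numbers can be quoted for it? C6-C2 forms, C5-C8 forms, C6-N7 breaks and N4-C5 breaks. The ring of `CCO[c:6]1nc[cH:5][n:4][n:7]1` gives up N4 and N7, which leave joined to each other as `N#N`. C2 and C8 of `[CH:2]#[C:8]C(C)(C)F` take their place between C5 and C6, and the result is `CCO[c:6]1[cH:2][c:8](C(C)(C)F)[cH:5]cn1`. The ethoxy group stays on C6, and the carbon that bears the fluorine stays on C8. The ring on the left of the arrow and the ring on the right both have six members.

Do these changes pass through one saddle point, or through an intermediate that has to be counted as well? How high is the saddle point, and how far does its height move when the kind of energy or the level of theory is changed?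

As drawn, from left to right, this step is a Diels-Alder reaction of a triazine or pyridazine with an alkyne in which dinitrogen leaves in the same kinetic step. From the saddle point the path followed at this level leads down to the aromatic ring and dinitrogen and passes the bicyclic adduct's geometry without stopping at a minimum.

A height needs a convention: energies are given in electronic energy at ωB97M-V/def2-TZVP//B3LYP-D3(BJ)/def2-SVP in the gas phase and a barrier is counted from the separated molecules, unless something else is named. The calculation finds a 23.3 kcal/mol barrier above the separated molecules, in electronic energy at ωB97M-V/def2-TZVP//B3LYP-D3(BJ)/def2-SVP in the gas phase.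

This number counts the electronic energy alone, and the other kinds of energy now come one by one. Each of them can also be set against the bare electronic energy at the level of the geometry. The first addition is zero-point energy, and the saddle point then carries a 24.1 kcal/mol barrier above the separated molecules, in electronic energy with zero-point energy at ωB97M-V/def2-TZVP//B3LYP-D3(BJ)/def2-SVP in the gas phase. At B3LYP-D3(BJ)/def2-SVP in the gas phase, electronic energy with zero-point energy in place of electronic energy moves the barrier, counted from the separated molecules, by 0.8 kcal/mol: the two values count as about the same.

The enthalpy of activation is the difference in enthalpy between the saddle point and the separated molecules, with zero-point and thermal energy added to the electronic energy. Enthalpy gives a 23.5 kcal/mol barrier above the separated molecules, in enthalpy at ωB97M-V/def2-TZVP//B3LYP-D3(BJ)/def2-SVP in the gas phase. At B3LYP-D3(BJ)/def2-SVP in the gas phase, enthalpy in place of electronic energy moves the barrier, counted from the separated molecules, by 0.2 kcal/mol: the two values count as about the same.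

The harmonic free energy comes to a 37.6 kcal/mol barrier above the separated molecules, in free energy (harmonic, 1 atm) at ωB97M-V/def2-TZVP//B3LYP-D3(BJ)/def2-SVP in the gas phase. At B3LYP-D3(BJ)/def2-SVP in the gas phase, free energy (harmonic, 1 atm) in place of electronic energy raises the barrier, counted from the separated molecules, by 14.3 kcal/mol. Treating the low modes after Grimme leads to a 38.3 kcal/mol barrier above the separated molecules, in free energy (low modes after Grimme, 1 atm) at ωB97M-V/def2-TZVP//B3LYP-D3(BJ)/def2-SVP in the gas phase. At B3LYP-D3(BJ)/def2-SVP in the gas phase, free energy (low modes after Grimme, 1 atm) in place of electronic energy raises the barrier, counted from the separated molecules, by 15.0 kcal/mol.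

The standard state is the last thing varied among the kinds of energy. With the new standard state, the harmonic treatment gives a 35.7 kcal/mol barrier above the separated molecules, in free energy (harmonic, 1 M) at ωB97M-V/def2-TZVP//B3LYP-D3(BJ)/def2-SVP in the gas phase. At B3LYP-D3(BJ)/def2-SVP in the gas phase, free energy (harmonic, 1 M) in place of electronic energy raises the barrier, counted from the separated molecules, by 12.4 kcal/mol. The Grimme treatment with that same standard state gives a 36.4 kcal/mol barrier above the separated molecules, in free energy (low modes after Grimme, 1 M) at ωB97M-V/def2-TZVP//B3LYP-D3(BJ)/def2-SVP in the gas phase. At B3LYP-D3(BJ)/def2-SVP in the gas phase, free energy (low modes after Grimme, 1 M) in place of electronic energy raises the barrier, counted from the separated molecules, by 13.1 kcal/mol.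

So far the level of theory has stayed fixed. The next question is how far the barrier moves when the structures stay and the level of the energy changes. Keeping the structures of the saddle point and of the minima on both sides as B3LYP-D3(BJ)/def2-SVP gave them, the barrier in electronic energy above the separated molecules in the gas phase is 19.7 kcal/mol at B3LYP-D3(BJ)/def2-SVP, 21.4 kcal/mol at M06-2X/6-311+G(d,p), 19.9 kcal/mol at PBE0-D3(BJ)/def2-TZVP and 23.3 kcal/mol at ωB97M-V/def2-TZVP. Set against the level of the geometry, two shifts can be read. In electronic energy in the gas phase, the change from B3LYP-D3(BJ)/def2-SVP to M06-2X/6-311+G(d,p)//B3LYP-D3(BJ)/def2-SVP raises the barrier, counted from the separated molecules, by 1.7 kcal/mol. In electronic energy in the gas phase, the change from B3LYP-D3(BJ)/def2-SVP to PBE0-D3(BJ)/def2-TZVP//B3LYP-D3(BJ)/def2-SVP moves the barrier, counted from the separated molecules, by 0.2 kcal/mol: the two values count as about the same.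

Where does the step lead? The step has a -96.9 kcal/mol reaction energy between the minima at the two ends of the path, in electronic energy at B3LYP-D3(BJ)/def2-SVP in the gas phase. It also has a -100.0 kcal/mol reaction energy between the minima at the two ends of the path, in electronic energy at ωB97M-V/def2-TZVP//B3LYP-D3(BJ)/def2-SVP in the gas phase.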